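`COC(=O)[C:5](C)=[N+:7]=[N-:6].c1coc([C:3]#[N:2])n1>>COC(=O)[C@:5]1(C)[N:7]=[N:6][N:2]=[C:3]1c1ncco1`

`CC(=O)[C:5](C)=[N+:7]=[N-:6].c1coc([C:3]#[N:2])n1>>CC(=O)[C@:5]1(C)[N:7]=[N:6][N:2]=[C:3]1c1ncco1`

Taken from left to right as drawn, each of the two reactions is a 1,3-dipolar cycloaddition of a diazo compound to a cyano group.

The one change between the two reactions lies in the group on C5: a methoxycarbonyl group in the methoxycarbonyl member and an acetyl group in the acetyl member. The carbonyl carbon of that group carries a methoxy group in the methoxycarbonyl member and a methyl group in the acetyl member.

The left-hand side of each reaction holds two molecules. One is the diazo compound, in which C5 bears the changed group and a methyl group and is doubly bonded to N7, and N7 is doubly bonded to the terminal N6; N7 carries a positive formal charge and N6 a negative one. The other, identical in both members, is a ring of three carbons, one oxygen and one nitrogen, with a cyano group, C3 triply bonded to N2, on the ring carbon between oxygen and nitrogen.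

The right-hand side of each reaction holds one molecule with a new ring of five atoms, running C5, N7, N6, N2, C3. C5-C3 and N6-N2 are the two new bonds, and no bond is gone. C5-N7 drops to a single bond and C3-N2 drops to a double bond. The formal charges on N7 and N6 are gone.

On both sides the changed group is bonded directly to C5, an atom whose bonds change. On the left-hand side C5 is the diazo carbon; on the right-hand side it is a ring carbon, singly bonded to that group, the methyl group, N7 and C3.

The four numbers rest on the structures optimised in the gas phase; the four reaction energies are electronic energies, computed at B3LYP-D3(BJ)/def2-SVP; a reaction energy is, for both members, the difference between the separate, relaxed molecules of the two sides, left-hand side subtracted from right-hand side; which member has the lower, that is the more negative, reaction energy is said only for differences above 1.0 kcal/mol.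

The reaction energies in the gas phase are -11.0 kcal/mol (the methoxycarbonyl member) and -10.1 kcal/mol (the acetyl member); the two differ by 0.9 kcal/mol: too close to call.

Taken in a conductor-like polarizable continuum model of acetonitrile, the reaction energy is -11.6 kcal/mol in the methoxycarbonyl member's case and -9.8 kcal/mol in the acetyl member's; the two differ by 1.8 kcal/mol, with the methoxycarbonyl member the lower.

On paper, the acetyl member's reaction forwards and the methoxycarbonyl member's backwards add up to an exchange, whose energy is the acetyl member's reaction energy less the methoxycarbonyl member's.

Putting the conductor-like model of acetonitrile in place of the gas phase shifts the methoxycarbonyl member's reaction energy by -0.6 kcal/mol and the acetyl member's by +0.3 kcal/mol; the difference between the two changes by 0.9 kcal/mol, from +0.9 kcal/mol to +1.8 kcal/mol.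

For this class the count runs over 47 pairs, which draw on 39 reactions: 1.0 kcal/mol is the median size of a difference's change, 1.5 kcal/mol that of a reaction energy's shift; in eight pairs out of ten the change is 2.3 kcal/mol or less; of 38 pairs with a lower member in the gas phase, that member is still the lower in the conductor-like model of acetonitrile in 26, the other one in 1, and the call is too close in 11; the pairs counted for the class include this pair.

If a further pair from the class is to be judged, carry the difference in the gas phase over unchanged; eight times out of ten the difference in the conductor-like model of acetonitrile lies within 2.3 kcal/mol of that; in 26 of the 38 ranked pairs the lower member stays the same; for a single reaction energy the median shift is 1.5 kcal/mol: above a difference's 1.0 kcal/mol, yet under twice that; agreement between the two settings is counted; the accuracy of the continuum model is a separate matter.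

The rule, applied to this pair, misses by 0.9 kcal/mol, within the 2.3 kcal/mol allowed; the call is too close in the gas phase; in the conductor-like model of acetonitrile the lower reaction energy belongs to the methoxycarbonyl member.

How often such an estimate holds was counted on some computed cases of the class; for further cases it may hold less often.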